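Note to self: start at the reactant end of the path, with every bond still as drawn on the left: `C/[N+:8]([CH2-:2])=[CH:5]\C#N.C[CH:3]=[CH2:7]>>C[N:8]1[CH2:2][C@@H:3](C)[CH2:7][C@@H:5]1C#N`. The left side is two separate molecules. One is the ylide, `C/[N+:8]([CH2-:2])=[CH:5]\C#N`. The other is propene, `C[CH:3]=[CH2:7]`. The right side is a single molecule, `C[N:8]1[CH2:2][C@@H:3](C)[CH2:7][C@@H:5]1C#N`. The step drawn here, read from left to right, is a 1,3-dipolar cycloaddition of an azomethine ylide to an alkene.

Go through the ylide atom by atom. The reacting unit is the chain C2, N8, C5, with N8 in the middle. N8 has a formal plus charge and carries a methyl group, so it is bonded to three carbons: the methyl carbon, C2 and C5. C2 is a methylene carbon with a formal minus charge, joined to N8 by a single bond as drawn. C5 has one hydrogen and a double bond to N8, and it carries the cyano group. So the two ends of the chain are different: C2 has only its two hydrogens, and C5 has the cyano group.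

Now the alkene. C3 and C7 are joined by the double bond. C3 has one hydrogen and the methyl group, and C7 is the terminal methylene with two hydrogens.

Next, what has to change. Two bonds form, each from one end of the chain to one alkene carbon. C5-C7 forms between the cyano-bearing carbon and the alkene methylene. C2-C3 forms between the ylide methylene and the methyl-bearing alkene carbon. C7-C3 drops to a single bond, and so does C5-N8. Nothing breaks outright. The formal charges on C2 and N8 are gone on the right, and N8 ends as a neutral amine nitrogen.

Walk round the product from N8: C2, C3, C7, C5, and back to N8. The drawn product has a five-membered ring with one nitrogen. The methyl group stays on N8, the second methyl group stays on C3, and the cyano group stays on C5. C2 and C7 are the ring methylenes. C3 and C5 are both bonded to C7, and each is drawn with a defined configuration. The transition state of this step has the exo shape.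

A bond's progress is the share made of its change in Wiberg bond order from end to end of the path; the energies, electronic, in the gas phase, at B3LYP-D3(BJ)/def2-SVP, count from the complex of the two partners. This step's barrier is 4.9 kcal/mol and its reaction energy -48.0 kcal/mol. The saddle point in numbers: C5-C7 2.46 Å (bond order 0.25) and C2-C3 2.34 Å (bond order 0.29). 26%: so far, on the mean, the two forming bonds have come at the saddle point; over 258 steps of the class, computed alike, the median is 27%, and the middle eight tenths run from 20% to 30%: this step lies inside that span. Up to a reaction energy of -43.0 kcal/mol, their median, these steps make up the more downhill half, with saddle points at a median of 26%; the other half at 27%: within a point of each other: in this class the two halves do not part; this step is of the more downhill half. Three classes, computed alike and ordered by their median reaction energies, each with that median and, behind it, the median of how far the bonds have come at its saddle points: this step's own class, 258 steps: -43.0 kcal/mol, 27%; 165 steps of the kind a hetero-Diels-Alder reaction of a heterodiene with an alkene: -29.0 kcal/mol, 35%; 143 steps of the kind a [2+2] cycloreversion of a beta-lactone to a ketene and a carbonyl compound: +25.4 kcal/mol, 62%. In this step's class the bonds have come within 7 points of the class's median in eight of ten or more of the steps: so much to allow for on a next step of the class. For steps of this kind the more reliable ωB97M-V/def2-TZVP puts the reaction energy about 9 kcal/mol lower than B3LYP-D3(BJ)/def2-SVP does, which would make it about -57 kcal/mol for this step. At ωB97M-V/def2-TZVP the median reaction energy for this step's class would be about -52 kcal/mol in place of -43.0 kcal/mol.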